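Which bonds have to be made and broken in `Fc1c(F)c(F)c([C:7]([CH:9]=[C:1]=[O:2])=[O:10])c(F)c1F.[CH:8]#[CH:5]>>Fc1c(F)c(F)c(-[c:7]2[cH:9][c:1](=[O:2])[cH:5][cH:8][o:10]2)c(F)c1F`?

As drawn, from left to right, this step is a [4+2] cycloaddition of an alpha-oxoketene with an alkyne to a 4H-pyran-4-one.

Two bonds have to be made, O10-C8 and C1-C5. No bond breaks outright, and every atom of the two reactants stands in the product.

What does the ketene bring to these bonds? In `Fc1c(F)c(F)c([C:7]([CH:9]=[C:1]=[O:2])=[O:10])c(F)c1F`, C1 stands between two double bonds, one to O2 and one to C9, and carries no hydrogen. C9 bears one hydrogen and is joined by a single bond to C7. C7 is a carbonyl carbon: it has a double bond to O10, and its remaining bond goes to a benzene ring that carries five fluorine atoms. The ketene supplies the chain of four atoms O10, C7, C9 and C1.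

What does the other molecule bring? `[CH:8]#[CH:5]` is acetylene, with a triple bond between C8 and C5 and one hydrogen on each of these carbons. It has no other substituent, and it supplies the two atoms C8 and C5.

Which atoms are paired? The carbonyl oxygen O10 bonds to C8, and the ketene carbon C1 bonds to C5.

What becomes of the bonds already present? O10-C7 drops to a single bond, C7-C9 rises to a double bond, and C9-C1 drops to a single bond. C8-C5, a triple bond in the alkyne, is a double bond in the product.

What is new in the product? `[O:2]=[c:1]1[cH:5][cH:8][o:10][c:7](-c2c(F)c(F)c(F)c(F)c2F)[cH:9]1` has a six-membered ring closed by O10-C8 and C1-C5, with O10 as its ring oxygen. C1 now bears O2 as a ring carbonyl group, and C7 bears the fluorinated benzene ring.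

The geometries come from B3LYP-D3(BJ)/def2-SVP; the barriers, electronic energies in the gas phase, count from the separated molecules. 18.7 kcal/mol at B3LYP/def2-SVP, 14.0 kcal/mol at B3LYP-D3(BJ)/def2-SVP: this step's barrier moves by -4.7 kcal/mol between the two. That move has a median of -5.9 kcal/mol in its class (47 steps computed alike) and runs from -7.9 kcal/mol to -5.5 kcal/mol in eight of ten: this step lies over the upper end of that span. The barrier at B3LYP/def2-SVP with the class's median added came within 2.0 kcal/mol of the barrier at B3LYP-D3(BJ)/def2-SVP in eight of ten or more of these steps: allow for as much on a next step of the class. On this step itself 18.7 kcal/mol with the median added gives 12.8 kcal/mol, 1.2 kcal/mol from the 14.0 kcal/mol at B3LYP-D3(BJ)/def2-SVP: within that allowance. With the geometries unchanged, a better level, ωB97M-V/def2-TZVP, gives this step a barrier of 21.7 kcal/mol.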